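Start with the groups at the reacting atoms in `CC(C)(N)[N:1]=[C:8]=O.C[CH3:9]>>CC(C)(N)[NH:1][C:8](=O)[CH2:9]C`: N1 carries a carbon that bears two methyl groups and an amino group, C8 carries a doubly bonded oxygen, and C9 carries a methyl group. A carbon-carbon bond forms, a hydrogen-nitrogen bond forms, a carbon-hydrogen bond breaks and a carbon-nitrogen double bond becomes a single bond: this pattern the step shares with the other members of its class, steps that start from two molecules, all from a public data set, all recomputed alike. The sorting looks at the changing bonds and at which of them share an atom, at nothing beyond in the molecules; the members hold up to 10 non-hydrogen atoms. What are the two molecules, then? The first is an isocyanate, with N1 double-bonded to C8. The second is ethane: C9 is one of its two carbons, and H9 is one of the three hydrogens on C9. Which bonds change, and between which atoms? C9-H9 breaks, and H9 ends up on N1 in the new N1-H9 bond. C9-C8 forms as the new carbon-carbon bond, and N1-C8 drops to a single bond. What do the reacting atoms make at the saddle point? N1, C8, C9 and H9 form a ring of four atoms. And what is new in the product? It is an amide: C8 now bears the ethyl group through C9, and N1 now bears the former H9. Barriers from the separated molecules, in electronic energy, in the gas phase, on geometries optimised at B3LYP-D3(BJ)/def2-SVP. Between M06-2X/def2-TZVP and ωB97M-V/def2-TZVP this step's barrier moves by -0.6 kcal/mol: from 67.8 kcal/mol to 67.2 kcal/mol. In its class, 76 steps computed alike, the same change comes to -0.9 kcal/mol in the median and to between -1.6 kcal/mol and +0.5 kcal/mol in eight of ten: this step lies inside that span. Here the allowance outweighs the class's median move, -0.9 kcal/mol; for a next step computed alike expect the barrier at ωB97M-V/def2-TZVP within 1.4 kcal/mol of its barrier at M06-2X/def2-TZVP plus the class's median: eight of ten or more of the counted steps lay inside. With nothing added this step's barriers at M06-2X/def2-TZVP and at ωB97M-V/def2-TZVP lie 0.6 kcal/mol apart; once the median is added the distance is 0.3 kcal/mol (the sum: 66.9 kcal/mol): within the allowance. The 76 steps counted include this step.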